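Two bonds to hydrogen have to be made and two have to be broken in `C/[CH:7]=[N:5]\N.N[CH2:8][NH2:4]>>[H]/[N:4]=[CH:8]/N.C[CH2:7][NH:5]N`: H4-C7 and H8-N5 form, N4-H4 and C8-H8 break. C8-N4 rises to a double bond, and C7-N5 drops to a single bond.

Where do the two hydrogens come from, and where do they go? In the drawn reactants, C7 carries a methyl group and is double-bonded to N5, which carries an amino group. In the other molecule, C8 stands between N4 and a second amino group. H4 passes from N4 to C7, and H8 passes from C8 to N5, so both hydrogens leave one molecule and arrive on the other.

Which atoms take part in the saddle point? There the reacting atoms form a ring of six atoms: H8, C8, N4, H4, C7 and N5. This saddle point and the minima on both sides were optimised at B3LYP-D3(BJ)/def2-SVP, and each other level here is a single point on those geometries.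

Two questions are open. How high is the barrier at the geometry's own level? And how far from that number does it stand at each other level?

The level is B3LYP-D3(BJ)/def2-SVP in the gas phase and the energies are given in electronic energy, unless something else is named; a barrier is counted from the separated molecules. For this step the calculation finds a barrier of 45.7 kcal/mol in electronic energy above the separated molecules at B3LYP-D3(BJ)/def2-SVP in the gas phase. The whole reaction comes out with a reaction energy of -3.0 kcal/mol in electronic energy between the separate, relaxed molecules of the two sides at B3LYP-D3(BJ)/def2-SVP in the gas phase.

What remains when the dispersion term is taken off, with the basis set unchanged? On those same geometries, the step has a barrier of 51.0 kcal/mol in electronic energy above the separated molecules at B3LYP/def2-SVP//B3LYP-D3(BJ)/def2-SVP in the gas phase. For the whole reaction there is a reaction energy of -3.0 kcal/mol in electronic energy between the separate, relaxed molecules of the two sides at B3LYP/def2-SVP//B3LYP-D3(BJ)/def2-SVP in the gas phase. At B3LYP-D3(BJ)/def2-SVP, in electronic energy, the D3(BJ) dispersion term lowers the barrier, counted from the separated molecules, by 5.3 kcal/mol.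

What comes of the step with another functional and another basis set? On the same geometries, the step now has a barrier of 55.5 kcal/mol in electronic energy above the separated molecules at M06-2X/def2-TZVP//B3LYP-D3(BJ)/def2-SVP in the gas phase. The whole reaction comes out with a reaction energy of -3.1 kcal/mol in electronic energy between the separate, relaxed molecules of the two sides at M06-2X/def2-TZVP//B3LYP-D3(BJ)/def2-SVP in the gas phase. Against the geometry's own level, going from B3LYP-D3(BJ)/def2-SVP to M06-2X/def2-TZVP//B3LYP-D3(BJ)/def2-SVP, in electronic energy in the gas phase, raises the barrier, counted from the separated molecules, by 9.8 kcal/mol.

The remaining level keeps that basis set and changes the functional. What does it give for this saddle point? Here the step has a barrier of 56.6 kcal/mol in electronic energy above the separated molecules at ωB97M-V/def2-TZVP//B3LYP-D3(BJ)/def2-SVP in the gas phase. The whole reaction comes out with a reaction energy of -3.6 kcal/mol in electronic energy between the separate, relaxed molecules of the two sides at ωB97M-V/def2-TZVP//B3LYP-D3(BJ)/def2-SVP in the gas phase. Against the geometry's own level once more, going from B3LYP-D3(BJ)/def2-SVP to ωB97M-V/def2-TZVP//B3LYP-D3(BJ)/def2-SVP, in electronic energy in the gas phase, raises the barrier, counted from the separated molecules, by 11.0 kcal/mol.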